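`CC(C)(C)[C@@H:3]1[CH:7]=[CH:5][CH2:8][S:4]1(=O)=O`

Reading the ring as drawn, C3 carries a tert-butyl group and one hydrogen, and it sits directly on the sulfur, S4. S4 holds two oxygens and has C8 as its other carbon neighbour. C8 is a plain methylene end with no substituent. C7 and C5 complete the five-membered ring and share its double bond. The two bonds to sulfur therefore differ in what sits on the carbon: a tert-butyl group at one end, nothing but hydrogens at the other.

The reactant `CC(C)(C)[C@@H:3]1[CH:7]=[CH:5][CH2:8][S:4]1(=O)=O` has to give sulfur dioxide, `O=[S:4]=O`, and the diene `[CH2:8]=[CH:5]/[CH:7]=[CH:3]\C(C)(C)C`. C3-S4 breaks and C8-S4 breaks. C3-C7 rises to a double bond, C5-C8 rises to a double bond, and C7-C5 drops to a single bond. The sulfur leaves with both its oxygens, and the chain of four carbons stays behind with the tert-butyl group still on C3.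

From these structures one would expect a single concerted event, with both carbon-sulfur bonds going through one transition state and no intermediate on the way. The forecaster reasoned that the tert-butyl group would stabilize any radical or cationic character building at C3. It expected C3-S4 to lengthen first and C8-S4 to lag behind. The forecaster judged that this loss of sulfur dioxide would need heating. It reasoned that the tert-butyl group would lower the barrier a little relative to the parent ring. The forecaster thought that the conjugation of the diene would form late, and it expected the transition state near the middle of the path.

Now for the calculation: what follows is electronic energy at B3LYP-D3(BJ)/def2-SVP in the gas phase wherever nothing else is named, with each barrier counted from the minimum at the reactant end of the path. The bond orders are of Wiberg's kind, in the IAO basis and the charges are IAO charges.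

The pair of bonds holding the sulfur in the ring is the thing to follow along the path, so that is where to look at each stop. At 2% of the stretch of the path in which the bonds change the electronic energy at B3LYP-D3(BJ)/def2-SVP in the gas phase is 5.2 kcal/mol above the minimum at the reactant end of the path, with C3-S4 at 1.98 Å (bond order 0.67), C8-S4 at 1.87 Å (0.73).

The next stop worth a chemist's attention is the top of the climb, with the same pair of bonds in view. At 50% of that stretch the energy is 27.0 kcal/mol, with C3-S4 at 2.45 Å (bond order 0.28), C8-S4 at 2.34 Å (0.33).

Where does the transition state lie on this stretch? The transition state comes at 50% of the stretch of the path in which the bonds change. On the position of that saddle point, the blind forecast that the transition state would be central holds: judged by how far the bond changes have come, the transition state is central.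

Do the two carbon-sulfur bonds change one after the other? C3-S4 reaches half of its change at 41% of the stretch of the path in which the bonds change. For the methylene end, C8-S4 reaches half of its change at 46% of that stretch. The blind forecast that C3-S4 would change before C8-S4 along the path stays open: the calculation does not settle it.

How many stages does the path have, from the ring to the free diene and sulfur dioxide? The forecast that the path would run in one stage holds: the path has a single stage.

That leaves the question a synthetic chemist asks about any ring opening: how high is the climb? The calculation gives a barrier of 27.0 kcal/mol in electronic energy above the minimum at the reactant end of the path at B3LYP-D3(BJ)/def2-SVP in the gas phase. Beside it stands a barrier of 42.0 kcal/mol in electronic energy above the minimum at the reactant end of the path at ωB97M-V/def2-TZVP//B3LYP-D3(BJ)/def2-SVP in the gas phase. As for the height of the climb, the blind forecast of 33.0 kcal/mol for the barrier in electronic energy above the minimum at the reactant end of the path at B3LYP-D3(BJ)/def2-SVP in the gas phase lies 6.0 kcal/mol over the calculated value.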